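I have one drawing in front of me: `O=c1o[cH:4][c:3](C(F)(F)F)[cH:7][cH:2]1.CO[C:9]#[C:1]C>>CO[C:9]1=[C:1](C)[C@@H:4]2OC(=O)[C@H:2]1[CH:7]=[C:3]2C(F)(F)F`. The forecaster pictured the ring as a four-carbon diene with C4 and C2 as its ends. As drawn, from left to right, this step is a Diels-Alder reaction of a 2-pyrone with an alkyne. I fix the cast before anything else. Partner A is `O=c1[cH:2][cH:7][c:3](C(F)(F)F)[cH:4]o1`, which bears C2, C3, C4 and C7, and partner B is `C[C:1]#[C:9]OC`, which bears C1 and C9.

I read the atoms one by one. The ring has six members, five carbons and one oxygen. C4 is bonded to the ring oxygen. C3 carries the trifluoromethyl group. C2 is bonded to the carbonyl carbon. C7 stands between C2 and C3. On the alkyne, C9 carries the methoxy group and C1 carries the methyl group. Two bonds must form, C2-C9 and C4-C1. I trace the new ring in the product: C2, C7, C3, C4, C1, C9, and back to C2. The ring oxygen and the carbonyl carbon remain as a bridge between C4 and C2. In the product, C7-C3 is drawn as a double bond, C2-C7 and C3-C4 are drawn as single bonds, and C9-C1 has dropped from a triple to a double bond. That is all the drawing gives me.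

Back to the forecaster. The forecaster judged the pyrone electron-poor on account of the lactone carbonyl and the trifluoromethyl group. The forecaster assumed that the methoxy group would push electron density onto C1. It reasoned that C4 should be the more electrophilic end of the ring. It reasoned that C1 should be the nucleophilic end of the alkyne. The forecaster concluded that C4-C1 should be the fairly short bond at the transition state. It expected C2-C9 to stay loose. The forecaster argued that the match between the methoxy alkyne and the trifluoromethyl pyrone should lower the cost of the barrier. It expected a central transition state on balance, with the leading bond partly formed and the trailing bond beginning.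

Now I open the calculation. I take the forming bonds one at a time, and I start with C4-C1. The optimised structure has a C4-C1 distance of 1.85 Å at the transition state. The forecast of 2.15 Å for C4-C1 came out 0.30 Å too long. For scale, I note a C4-C1 distance of 1.52 Å at the product end of the path.

On to the other new bond. The saddle point holds a C2-C9 distance of 2.97 Å at the transition state. The forecast of 2.55 Å for C2-C9 came out 0.42 Å too short. Beside it I set a C2-C9 distance of 1.54 Å at the product end of the path.

Lengths alone will not do, so I need a measure of bond change. By bond order is meant the Wiberg bond order in the IAO basis, by charge the IAO charge, at B3LYP-D3(BJ)/def2-SVP. The saddle point carries C4-C1 with a bond order of 0.55 at the transition state and C2-C9 with a bond order of 0.12. C4-C1 has covered 56% of the way to its product bond order, and C2-C9 has covered 12% of the way to its product bond order. The two forming bonds have made 34% of their change in bond order on average. The blind forecast that the transition state would be central does not hold: the saddle point is early.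

The ring bonds are my next stop. I read C7-C3 with a bond order of 1.37 at the transition state, C2-C7 with a bond order of 1.49 and C3-C4 with a bond order of 1.21. The old alkyne unit shows C9-C1 with a bond order of 2.17.

Now the motion across the saddle point. It belongs to a single imaginary frequency of 368i cm-1. C4-C1 makes up 84% of the stretching of the two forming bonds in the imaginary mode, and C2-C9 makes up 16% of the stretching of the two forming bonds in the imaginary mode.

I turn to the frontier orbitals. I pair the HOMO of partner B at -6.2 eV at B3LYP-D3(BJ)/def2-SVP with the LUMO of partner A at -2.4 eV at B3LYP-D3(BJ)/def2-SVP. The gap from the HOMO of partner B to the LUMO of partner A at B3LYP-D3(BJ)/def2-SVP, 3.8 eV, is smaller than the gap from the HOMO of partner A to the LUMO of partner B at B3LYP-D3(BJ)/def2-SVP, 8.8 eV. Charge moves between the partners as well. Partner B has given up 0.30 e of charge at the transition state, and partner A has taken up 0.30 e of charge at the transition state.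

Energy comes last. What follows is electronic energy at ωB97M-V/def2-TZVP on geometries from B3LYP-D3(BJ)/def2-SVP in the gas phase wherever nothing else is named, with each barrier counted from the separated molecules. For the whole step I write down a reaction energy in electronic energy between the separate, relaxed molecules of the two sides at ωB97M-V/def2-TZVP//B3LYP-D3(BJ)/def2-SVP in the gas phase that comes to -47.0 kcal/mol.

Now the climb, and I split it into its parts. The 24.7 kcal/mol of electronic energy to distort partner A, the 14.8 kcal/mol of electronic energy to distort partner B and the electronic interaction energy of -24.3 kcal/mol between them add up to the barrier of 15.2 kcal/mol in electronic energy above the separated molecules at B3LYP-D3(BJ)/def2-SVP in the gas phase. The electronic distortion energy of partner A at B3LYP-D3(BJ)/def2-SVP in the gas phase, 24.7 kcal/mol, is larger than that of partner B, 14.8 kcal/mol.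

One question remains: how high is the step? I settle on a 22.0 kcal/mol barrier in electronic energy above the separated molecules at ωB97M-V/def2-TZVP//B3LYP-D3(BJ)/def2-SVP in the gas phase. The blind forecast of 21.0 kcal/mol for the barrier in electronic energy above the separated molecules at ωB97M-V/def2-TZVP//B3LYP-D3(BJ)/def2-SVP in the gas phase came out 1.0 kcal/mol too low, which counts as a hit.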